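I start at the reactant end, with the two molecules as they are drawn on the left: `FC(F)[CH2:4][OH:7].Fc1cc(F)cc([C:6](C(F)F)=[O:8])c1>>FC(F)[CH:4]=[O:7].Fc1cc(F)cc([C@H:6](C(F)F)[OH:8])c1`.

The step drawn here, read from left to right, is an uncatalysed transfer of two hydrogens from an alcohol to a carbonyl group.

I go through the left side atom by atom. The alcohol has its carbon C4, and C4 carries O7, H4, a second hydrogen and a difluoromethyl group. O7 carries H7. The other molecule has its carbonyl group at C6 and O8. C6 also carries a difluoromethyl group and a benzene ring with two fluorines.

Now the right side. C4 and O7 make up a new carbonyl group. C6 carries the former H4, and O8 carries the former H7.

That gives me my list. Two bonds form: H4-C6 and H7-O8. Two bonds break: H4-C4 and O7-H7. C4-O7 rises to a double bond. C6-O8 drops to a single bond. H4 travels from C4 to C6. H7 travels from O7 to O8. I am done with the drawing.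

Next I fix my terms. The level is B3LYP-D3(BJ)/def2-SVP in the gas phase, the energies are given in electronic energy and a barrier is counted from the complex of the two partners, unless something else is named. Bond orders are Wiberg bond orders in the IAO basis and charges are IAO charges.

I follow the path now, and I keep my eye on H4 and H7, the two atoms in transit. In the calculation, once 24% of the stretch of the path in which the bonds change lies behind, the electronic energy at B3LYP-D3(BJ)/def2-SVP in the gas phase has come to 21.4 kcal/mol above the complex of the two partners; H4-C6 measures 1.64 Å (bond order 0.13), H7-O8 measures 1.44 Å (0.18), H4-C4 measures 1.13 Å (0.79), O7-H7 measures 1.00 Å (0.68).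

Where does the transition state lie? The transition state is reached at 41% of the stretch of the path in which the bonds change.

How high is that saddle point? The calculation gives a barrier that comes to 33.4 kcal/mol in electronic energy above the complex of the two partners at B3LYP-D3(BJ)/def2-SVP in the gas phase. Beside it I put a barrier that comes to 39.2 kcal/mol in electronic energy above the complex of the two partners at ωB97M-V/def2-TZVP//B3LYP-D3(BJ)/def2-SVP in the gas phase.

What kind of transition state is this one? Early or late is judged here by the bond orders: on average the four forming and breaking bonds have come 52% of their way at the transition state (early under 40%, late over 60%), which makes it central; the place on the way, in per cent of the stretch, is a second measure.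

Do the bonds change together or one after the other? Along the path H7-O8 and H4-C6 change together.

How do the two bonds at H7 stand against each other at the saddle point? At the transition state, H7-O8 and O7-H7 are about equally far along.

And the two bonds at H4? H4-C4 and H4-C6 are about equally far along at the transition state.

I note this down as well: the path has a single stage.

I move to the far side of the saddle point. I look at C4 and O7, the atoms that H4 and H7 are leaving. Then, once 76% of the stretch of the path in which the bonds change lies behind, the electronic energy at B3LYP-D3(BJ)/def2-SVP in the gas phase has come to 22.1 kcal/mol above the complex of the two partners; H4-C6 measures 1.12 Å (bond order 0.81), H7-O8 measures 0.98 Å (0.76), H4-C4 measures 1.73 Å (0.10), O7-H7 measures 1.65 Å (0.11).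

At 76% of that stretch the path is not yet at its end: the energy there lies 11.2 kcal/mol above the minimum at the product end of the path. For the step from end to end, the calculation finds a reaction energy that comes to 10.9 kcal/mol in electronic energy between the minima at the two ends of the path at B3LYP-D3(BJ)/def2-SVP in the gas phase.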